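Two molecules meet here. The first, `Cl[C:8]#[N+:7][N-:2]c1ccccc1`, is a chain of three reacting atoms: C8 carries a chlorine atom, N7 sits in the middle with a formal positive charge, and N2 bears a formal negative charge and a phenyl ring. The second, `O=[N+]([O-])[CH:6]=[CH2:9]`, is an alkene in which C6 carries a nitro group and C9 is a plain methylene end.

Which ways can the two be joined? The ends of the chain, C8 and N2, can each bond to either carbon of the alkene, and a ring of five atoms is drawn in both products. On the substituted carbon at nitrogen path, C8-C9 forms and N2-C6 forms, which gives `O=[N+]([O-])[C@H:6]1[CH2:9][C:8](Cl)=[N:7][N:2]1c1ccccc1`. On the substituted carbon at carbon path, C8-C6 forms and N2-C9 forms, which gives `O=[N+]([O-])[C@@H:6]1[CH2:9][N:2](c2ccccc2)[N:7]=[C:8]1Cl`. In either product the nitro group stays on C6 and the chlorine stays on C8; what differs is the neighbour that each of these atoms receives.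

What would one expect from the structures alone? The forecaster reasoned that the nitro group should draw electron density out of the double bond, and that the methylene end should then be the accepting carbon of the alkene. It reasoned that the carbon end of the chain should be the donating end, while the nitrogen end with its phenyl ring was thought to be the poorer donor into a new bond. The forecaster argued that the good match would join the donating carbon to the methylene carbon. The forecaster expected that the path placing the nitro-bearing carbon on nitrogen would have the lower barrier.

For what comes next, energies are given in electronic energy at ωB97M-V/def2-TZVP//B3LYP-D3(BJ)/def2-SVP in the gas phase, unless something else is named, and a barrier is counted from the separated molecules. On the question of which barrier lies beneath the other, the blind forecast that the substituted carbon at nitrogen path would have the lower barrier holds: the barrier in electronic energy above the separated molecules at ωB97M-V/def2-TZVP//B3LYP-D3(BJ)/def2-SVP in the gas phase on the substituted carbon at carbon path, -0.5 kcal/mol, is higher than that on the substituted carbon at nitrogen path, -3.5 kcal/mol. The blind forecast of 3.0 kcal/mol for the gap by which the substituted carbon at nitrogen path would lie below the other, both barriers taken in electronic energy above the separated molecules at ωB97M-V/def2-TZVP//B3LYP-D3(BJ)/def2-SVP in the gas phase, came out exactly right, which counts as a hit.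

With both barriers in hand the fork can be judged: the substituted carbon at nitrogen path is favoured over the substituted carbon at carbon path, of the paths computed. Set side by side, the barrier in electronic energy above the separated molecules at ωB97M-V/def2-TZVP//B3LYP-D3(BJ)/def2-SVP in the gas phase of the substituted carbon at nitrogen path lies 3.0 kcal/mol below that of the substituted carbon at carbon path.

How far have the new bonds come at each saddle point? A word on the measures: bond orders are Wiberg bond orders in the IAO basis and charges are IAO charges, at B3LYP-D3(BJ)/def2-SVP. For the pair of paths as a whole, the transition state is early in both paths. On the substituted carbon at nitrogen path, C8-C9 stands at 14% of its change in bond order at the transition state of the substituted carbon at nitrogen path, and N2-C6 stands at 6% of its change in bond order. On the substituted carbon at carbon path, C8-C6 stands at 18% of its change in bond order at the transition state of the substituted carbon at carbon path, and N2-C9 stands at 20% of its change in bond order. For this second pair of bonds, N2-C9 and C8-C6 are about equally far along at the transition state of the substituted carbon at carbon path.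

Do the charges tell the two saddle points apart? On the ends of the three-atom chain, the two paths are about the same in the charge on C8 and the charge on N2, all at the transition state. On the alkene, the calculation finds C9 with a charge of -0.25 e at the transition state of the substituted carbon at nitrogen path and C6 with a charge of -0.12 e. The other saddle point has C9 with a charge of -0.25 e at the transition state of the substituted carbon at carbon path and C6 with a charge of -0.12 e.

Where do the two products lie? Both rings are reached from the same pair of separate molecules, and the reaction energy in electronic energy between the separate, relaxed molecules of the two sides at ωB97M-V/def2-TZVP//B3LYP-D3(BJ)/def2-SVP in the gas phase on the substituted carbon at carbon path, -73.3 kcal/mol, is higher than that on the substituted carbon at nitrogen path, -78.1 kcal/mol.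

What do the barriers look like at the level at which the geometries themselves were optimised? There, the barrier in electronic energy above the separated molecules at B3LYP-D3(BJ)/def2-SVP in the gas phase on the substituted carbon at nitrogen path, -8.3 kcal/mol, is lower than that on the substituted carbon at carbon path, -4.5 kcal/mol.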